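Student: How high is the barrier in `O=C(c1c(c2c(nc(-c3c(cccc3)F)nc2)n(c1=O)C)O)[NH:7][CH2:1].N#C[CH:3]=[CH2:5]>>O=C([NH:7][CH2:1][CH2:5][CH:3]C#N)c1c(n(C)c2c(cnc(-c3c(cccc3)F)n2)c1O)=O`, and how long is the forming bond at the saddle point?

Tutor: On seeing these structures, the forecaster pictured the radical at C1 attacking the terminal carbon C5 of the acrylonitrile. As drawn, C1 is bonded to the amide nitrogen N7, C5 is the methylene end of the alkene, and C3 carries the cyano group. In the product, C1-C5 is a new bond, C5-C3 becomes a single bond, and the radical centre stands on C3. The drawing shows an attack of a carbon radical on an alkene with an acceptor group.

The forecaster reasoned that the polar match should be favourable. It reasoned that the nitrogen lone pair should raise the singly occupied orbital at C1 and make the radical nucleophilic. It thought that the cyano group should lower the acceptor orbital of the alkene and put its largest coefficient at C5. The match was expected to be moderate, because the amide carbonyl and the electron-poor ring system should pull the lone pair away from the radical centre. The forecaster judged that the addition should release energy, because a sigma bond would replace a pi bond and the cyano group would stabilise the product radical. From this it inferred an early transition state with a long forming bond. For the barrier, the forecaster reasoned that delocalisation at C1 would be partly given up at the saddle point, at some cost in energy. It argued that the acrylonitrile would also lose weak contacts with the large heteroaromatic substrate, and that this should add a little more.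

Now to the calculation. Barriers count from the partners' complex, in gas-phase electronic energy. The origin of coordinates and energies is a neural network potential, OrbMol v2.

The computation finds a barrier of 7.9 kcal/mol. The blind forecast of 8.0 kcal/mol for the barrier was 0.1 kcal/mol too high. The step as a whole comes with a -19.4 kcal/mol reaction energy from start to end of the path. The start is one located arrangement of the partners, in one conformer, which need not be the lowest.

On to the geometry. The alkene bond of the acrylonitrile appears with C5-C3 at 1.33 Å at the path's reactant end, C5-C3 measuring 1.36 Å in the transition structure and C5-C3 measuring 1.49 Å at the path's product end. For the bond between the amide nitrogen and the radical carbon, the optimised structures have N7-C1 measuring 1.36 Å at the reactant end of the path, N7-C1 measuring 1.36 Å in the transition state and N7-C1 measuring 1.44 Å at the product end of the path. That leaves the bond joining the two reactants, which shows C1-C5 at 1.55 Å in the path's last minimum and C1-C5 measuring 2.26 Å at the saddle point. The guess of 2.29 Å for C1-C5 turned out 0.03 Å too long. The potential was trained to match ωB97M-V in def2-TZVPD. The drawing leaves out a hydrogen bond from a hydrogen on nitrogen of the substrate to a carbonyl oxygen of the substrate, present at all three points.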